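`C=CC[N+:4](=[CH2:5])[O-:1].O=[N+]([O-])[CH:2]=[CH2:3]>>C=CC[N:4]1[CH2:5][CH2:3][C@H:2]([N+](=O)[O-])[O:1]1`

`C=CC[N+:4](=[CH2:5])[O-:1].C1CC1[CH:2]=[CH2:3]>>C=CC[N:4]1[CH2:5][CH2:3][C@H:2](C2CC2)[O:1]1`

The pair shown is made of two reactions of a single class: from left to right as drawn, a 1,3-dipolar cycloaddition of a nitrone to an alkene each time.

The single change between the two reactions is the group on C2: the nitro member carries a nitro group there, the cyclopropyl member a cyclopropyl group. The left-hand side of each reaction holds two molecules. One is the same nitrone in both members, with N4 bonded to O1, doubly bonded to the methylene carbon C5, and bearing an allyl group; N4 has a formal positive charge and O1 a formal negative charge. The other is a monosubstituted alkene, with C2 doubly bonded to the terminal carbon C3. The right-hand side of each reaction holds one molecule, with a ring of five atoms in the sequence N4, C5, C3, C2, O1, and O1 bonded back to N4. Two bonds form: C5-C3 joins the methylene carbon of the nitrone to the terminal alkene carbon, and O1-C2 joins the oxygen of the nitrone to the substituted alkene carbon. The double bonds C5-N4 and C3-C2 each drop to a single bond, and the formal charges on N4 and O1 are gone. The changed group stands directly on C2, one end of the new O1-C2 bond. On the left-hand side C2 is an alkene carbon, on the right-hand side a ring carbon bonded to O1.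

Which member has the lower, that is the more negative, reaction energy is said only for differences above 1.0 kcal/mol; the four reaction energies are electronic energies, computed at B3LYP-D3(BJ)/def2-SVP; structures are not part of the comparison: reactants and products are the gas-phase ones in both media; right-hand side less left-hand side, taken between the separate, relaxed molecules of the two sides: that is either member's reaction energy. The reaction energies in the gas phase are -36.0 kcal/mol (the nitro member) and -32.2 kcal/mol (the cyclopropyl member); the difference comes to 3.8 kcal/mol, and the lower value belongs to the nitro member. The nitro member has a reaction energy of -32.1 kcal/mol in a conductor-like polarizable continuum model of acetonitrile, the cyclopropyl member one of -29.1 kcal/mol; the difference comes to 3.0 kcal/mol, and the lower value belongs to the nitro member. Subtracting the nitro member's reaction energy from the cyclopropyl member's gives the energy of a formal exchange: the cyclopropyl member's reaction forwards, the nitro member's backwards. The shifts from the gas phase to the conductor-like model of acetonitrile are +3.9 kcal/mol (the nitro member) and +3.1 kcal/mol (the cyclopropyl member); that takes the difference from +3.8 kcal/mol to +3.0 kcal/mol: a change of 0.8 kcal/mol. For this class the count runs over 286 pairs, which draw on 353 reactions: a pair's difference changes by a median of 0.7 kcal/mol, against 3.9 kcal/mol for a reaction energy alone, both as sizes; in eight pairs out of ten the change is 1.4 kcal/mol or less; a lower member is named in the gas phase in 195 pairs; in the conductor-like model of acetonitrile that member stays lower in 161, gives way in none, and the call is too close in 34; this pair is part of that count. In the case of one more pair from this class, no correction is applied: the difference in the gas phase is taken over in the conductor-like model of acetonitrile, and eight times out of ten that misses by 1.4 kcal/mol or less; in 161 of the 195 ranked pairs the lower member stays the same; single reaction energies are shifted at least twice as much, 3.9 kcal/mol against 0.7 kcal/mol in the median; whether the continuum model is right in itself, these counts do not say. The rule, applied to this pair, misses by 0.8 kcal/mol, within the 1.4 kcal/mol allowed; in the gas phase as in the conductor-like model of acetonitrile, the lower reaction energy belongs to the nitro member.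

How often such an estimate holds was counted on some computed cases of the class; for further cases it may hold less often.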